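Student: In `C[C:7](O)=[O:9].C/[CH:1]=[CH:3]\O>>C[C:7]1(O)[O:9][CH:3](O)[CH:1]1C`, which bonds between C7, O9, C1 and C3 have to be made and broken, and how far does the barrier depend on the kind of calculation?

Tutor: The steps of one class all share one pattern of changing bonds between the same elements; in this step a carbon-carbon bond forms, a carbon-oxygen bond forms, a carbon-carbon double bond becomes a single bond and a carbon-oxygen double bond becomes a single bond; the members are steps that start from two molecules, taken from a public data set and computed anew. Of a structure only the changing bonds, and which of them have an atom in common, decide on membership; 10 non-hydrogen atoms is the largest member's size.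

Two new bonds are needed, C7-C1 and O9-C3, and they link the two molecules. One partner is acetic acid, where C7 carries a methyl group and a hydroxyl group and is doubly bonded to O9. The other is the enol of propanal, drawn with its methyl group and its hydroxyl group on the same side of the C3-C1 double bond: C1 bears the methyl group and one hydrogen, and C3 bears the hydroxyl group and one hydrogen. No bond is broken outright: C3-C1 drops to a single bond, and C7-O9 drops to a single bond. What is new in the product is a ring of four atoms. C7 is now a ring carbon bearing a methyl group and a hydroxyl group, C3 a ring carbon bearing a hydroxyl group and a hydrogen, and C1 a ring carbon bearing a methyl group and a hydrogen, while O9 is the ring oxygen between C7 and C3.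

Counted from the separated molecules: electronic energies, gas phase, geometries from B3LYP-D3(BJ)/def2-SVP throughout. -1.4 kcal/mol: by so much this step's barrier moves from M06-2X/def2-TZVP, 51.6 kcal/mol, to ωB97M-V/def2-TZVP, 50.2 kcal/mol. In its class, 193 steps computed alike, the same change comes to -1.5 kcal/mol in the median and to between -2.3 kcal/mol and -0.9 kcal/mol in eight of ten: this step lies inside that span. Add the class's median to a barrier at M06-2X/def2-TZVP: in eight of ten or more of these steps the sum lay within 0.8 kcal/mol of the barrier at ωB97M-V/def2-TZVP; on a next step of the class allow for as much. If nothing is added, this step's barrier at M06-2X/def2-TZVP is 1.4 kcal/mol off the one at ωB97M-V/def2-TZVP; once the median is added the distance is 0.1 kcal/mol (the sum: 50.1 kcal/mol): within the allowance. This step belongs to the 193 steps counted.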